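Student: How far apart do the barriers of this step lie in two kinds of calculation, and what do I allow for on a next step of its kind?

Tutor: Read the drawing first: `O=C1CC[N+:2](=[CH2:8])[N-:5]1.C[C:6]#[C:1]C1CCC1>>C[C:6]1=[C:1](C2CCC2)[N:5]2C(=O)CC[N:2]2[CH2:8]1`. The step drawn here, read from left to right, is a 1,3-dipolar cycloaddition of an azomethine imine to an alkyne. Look at the groups on the reacting atoms. The left-hand molecule has a five-membered ring in which N5 carries the formal negative charge and is bonded to the carbonyl carbon. Its neighbour N2 carries the formal positive charge, is bonded to a ring methylene group and is double-bonded to C8, a methylene end outside the ring. The alkyne joins C6 and C1 by a triple bond; C6 bears a methyl group and C1 a cyclobutyl ring. Two bonds form: C8-C6 and N5-C1. C8-N2 drops to a single bond, and C6-C1 drops to a double bond. New in the product is a five-membered ring of N2, C8, C6, C1 and N5, which shares N2 and N5 with the ring that has the carbonyl group. C6 now bears the methyl group and C8, C1 bears the cyclobutyl ring and N5, and N2 and N5 are neutral as drawn.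

Electronic energies in the gas phase, barriers from the separated molecules; both levels on geometries from B3LYP-D3(BJ)/def2-SVP. -9.8 kcal/mol: by so much this step's barrier moves from B3LYP/def2-SVP, 15.1 kcal/mol, to B3LYP-D3(BJ)/def2-SVP, 5.3 kcal/mol. Over 392 steps of the class, computed alike, that change has a median of -8.6 kcal/mol; its middle eight tenths run from -10.1 kcal/mol to -7.3 kcal/mol: this step lies inside that span. Take the barrier at B3LYP/def2-SVP of a next step computed alike and add the median of its class; the barrier at B3LYP-D3(BJ)/def2-SVP should lie within 1.5 kcal/mol of that: among the steps counted the allowance covered eight of ten or more. The bare distance between this step's two barriers is 9.8 kcal/mol; with the median added the sum reads 6.5 kcal/mol and misses by 1.2 kcal/mol: within the allowance. This step is itself among the 392 steps counted.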